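Notes to self on `[H]/[N:7]=[CH:3]/[O:5][CH:1]1[CH2:9][CH2:6]1>>[NH:7]([CH:3]=[O:5])[CH2:9][CH:1]=[CH2:6]`. Start with what is drawn. The reactant `[H]/[N:7]=[CH:3]/[O:5][CH:1]1[CH2:9][CH2:6]1` has a three-membered carbon ring made of C1, C9 and C6. C1 carries the oxygen O5, and O5 is joined to C3, the carbon that is double-bonded to N7. N7 bears one hydrogen, C3 bears one too. C9 and C6 are the two methylene corners of the ring. The product `C=CCNC=O` is an open chain.

Bond bookkeeping from the drawings. N7-C9 forms. C9-C6 breaks, so the small ring opens. O5-C1 breaks, so the oxygen leaves the ring carbon. C1-C6 rises to a double bond, C3-O5 rises to a double bond, and N7-C3 drops to a single bond. Counting round N7, C3, O5, C1, C6 and C9, the reacting atoms make a ring of six atoms at the transition state.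

Now what one would expect from the structures alone. The forecaster reasoned that a ring carbon like C1 could not carry a bare positive charge, so that loss of oxygen should be coupled to opening of the ring. It reasoned that stretching of O5-C1 would start the motion, and that C9-C6 should come close behind it. The forecaster pictured an ion-pair-like region after that, and expected N7 to close on C9 only then. The forecaster concluded that there would be one saddle but effectively two stages. The forecaster thought charge separation would be costly without a medium, so it expected a barrier above that of an ordinary shift of this kind. The forecaster judged that the saddle would show the oxygen bond and the ring bond both partly gone, and it expected a central position on the path.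

Conventions, so I do not mix things up afterwards: the level is B3LYP-D3(BJ)/def2-SVP in the gas phase and the energies are given in electronic energy, unless something else is named; a barrier is counted from the minimum at the reactant end of the path. Also, by bond order is meant the Wiberg bond order in the IAO basis, by charge the IAO charge.

Walk along the path from the reactant end, watching the three bonds that are made or broken. What do the ring bond, the oxygen bond and the nitrogen contact look like near the start of the stretch? The calculation gives this answer: at 4% of the stretch of the path in which the bonds change the electronic energy at B3LYP-D3(BJ)/def2-SVP in the gas phase is 26.5 kcal/mol above the minimum at the reactant end of the path, with N7-C9 at 2.46 Å (bond order 0.03), C9-C6 at 1.79 Å (0.88), O5-C1 at 1.45 Å (0.88).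

Next thing to look at is the top. For its place on the path, the transition state comes at 43% of the stretch of the path in which the bonds change. On the position: the blind forecast that the transition state would be central holds: judged by how far the bond changes have come, the transition state is central. For the height of the climb the calculation gives a barrier of 53.3 kcal/mol in electronic energy above the minimum at the reactant end of the path at B3LYP-D3(BJ)/def2-SVP in the gas phase. With the second functional on the same geometry it gives a barrier of 58.7 kcal/mol in electronic energy above the minimum at the reactant end of the path at ωB97M-V/def2-TZVP//B3LYP-D3(BJ)/def2-SVP in the gas phase. On the height: the blind forecast of 38.0 kcal/mol for the barrier in electronic energy above the minimum at the reactant end of the path at B3LYP-D3(BJ)/def2-SVP in the gas phase came out 15.3 kcal/mol too low.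

Past the top, the thing to check is where the same three bonds stand on the product side. According to the calculation, at 77% of the stretch of the path in which the bonds change the electronic energy at B3LYP-D3(BJ)/def2-SVP in the gas phase is 26.4 kcal/mol above the minimum at the reactant end of the path, with N7-C9 at 1.83 Å (bond order 0.77), C9-C6 at 2.35 Å (0.06), O5-C1 at 1.98 Å (0.17).

Do the bonds change one after the other? For the ring bond and the new nitrogen bond the calculation says that along the path N7-C9 lags behind C9-C6. On the sequence of the two breaking bonds: the blind forecast that O5-C1 would change before C9-C6 along the path has the numbers leaning against it: they put C9-C6 ahead, though not by enough on every measure for a firm call. On the shape of the path: the forecast that the path would run in two stages does not hold: along the path the bonds change in one stage.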